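Student: If the formyl group on the alkene is replaced by an oxazol-2-yl group, what happens to the barrier of this cycloaddition with the nitrile sulfide?

Tutor: Let us start with what the drawings tell us. Both reactions use the same partner, `CCC[C:3]#[N+:7][S-:8]`, whose C3 carries a propyl chain and is joined to N7, which in turn carries S8. The alkene is `[CH2:6]=[CH:5]C=O` in the formyl member and `[CH2:6]=[CH:5]c1ncco1` in the oxazol-2-yl member. Each alkene has a bare methylene end, C6, and a substituted carbon, C5. The one change is the group on C5. In the oxazol-2-yl member, that group is joined to C5 through the ring carbon between the ring oxygen and the ring nitrogen. Two new bonds form: C3-C5 and S8-C6. The drawn product `CCCC1=NSC[C@H]1C=O` holds a five-membered ring. The changed group sits directly on a carbon that takes up a new bond.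

The forecaster reasoned that the carbonyl of the formyl group would lower the empty orbital of the alkene. It reasoned that the oxazol-2-yl ring would also help, but that the ring would resist taking on charge. It expected the ring to give only part of the help of the formyl group, and it guessed that the formyl member would have the clearly lower barrier. The forecaster also guessed a definite size for the gap between the two barriers.

Unless something else is named, an energy here is an electronic energy at ωB97M-V/def2-TZVP on geometries from B3LYP-D3(BJ)/def2-SVP in the gas phase, and a barrier is counted from the separated molecules. Now the order of the pair: the blind forecast that the formyl member would have the lower barrier holds: the barrier in electronic energy above the separated molecules at ωB97M-V/def2-TZVP//B3LYP-D3(BJ)/def2-SVP in the gas phase for the oxazol-2-yl member, 4.4 kcal/mol, is higher than that for the formyl member, 1.5 kcal/mol. The blind forecast of 3.0 kcal/mol for the gap by which the formyl member would lie below the other, both barriers taken in electronic energy above the separated molecules at ωB97M-V/def2-TZVP//B3LYP-D3(BJ)/def2-SVP in the gas phase, came out 0.1 kcal/mol too large, which counts as a hit. Going from the formyl member to the oxazol-2-yl member, the barrier in electronic energy above the separated molecules at ωB97M-V/def2-TZVP//B3LYP-D3(BJ)/def2-SVP in the gas phase of the oxazol-2-yl member lies 2.9 kcal/mol above that of the formyl member.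

Next, look at the two transition states. By bond order is meant the Wiberg bond order in the IAO basis, by charge the IAO charge, at B3LYP-D3(BJ)/def2-SVP. The group sits on C5. The bond to ask about now is C3-C5. The optimised structures have C3-C5 at 2.31 Å at the transition state of the formyl member and C3-C5 at 2.28 Å at the transition state of the oxazol-2-yl member. The other new bond is S8-C6. S8-C6 at the transition state of the oxazol-2-yl member, 2.55 Å, is longer than that bond at the transition state of the formyl member, 2.49 Å. Turning to the atoms, the calculation has a charge of -0.23 e on C5 at the transition state of the formyl member and a charge of -0.21 e on C5 at the transition state of the oxazol-2-yl member. The two members are about the same in the charge on C3, the charge on S8 and the charge on C6, all at the transition state. As for the position along the path, the transition state is early in both members.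

The step ends in the ring, and there the reaction energy in electronic energy between the separate, relaxed molecules of the two sides at ωB97M-V/def2-TZVP//B3LYP-D3(BJ)/def2-SVP in the gas phase for the formyl member, -46.7 kcal/mol, is higher than that for the oxazol-2-yl member, -48.2 kcal/mol. One more pair remains, from the calculation that supplied the geometries: the barrier in electronic energy above the separated molecules at B3LYP-D3(BJ)/def2-SVP in the gas phase for the oxazol-2-yl member, 0.0 kcal/mol, is higher than that for the formyl member, -3.4 kcal/mol.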